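Nothing is taken on trust here; each claim waits for its number. Begin at the reactant end of the path, where every bond is still as drawn. The reactant is `C1[O:3][C@H:6]1[CH2:5][CH:8]=[O:1]`. It holds an epoxide ring of three atoms, in which O3 is bonded to C6. C6 carries the hydrogen H6 and a methylene carbon, C5. C5 is joined to the aldehyde carbon C8, and C8 bears the carbonyl oxygen O1.

The products are `C1[O+:3]=[C-:6]1` and `[OH:1][CH:8]=[CH2:5]`, so the molecule comes apart into two fragments. Reading one side against the other gives the list of changes. O1-H6 forms. C6-H6 breaks. C5-C6 breaks. In the drawn structures C8-C5 rises to a double bond and O1-C8 drops to a single bond, while C6-O3 gains double-bond character. The reacting atoms O1, C8, C5, C6 and H6 close a ring of five atoms at the transition state.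

What has to be known? How does the energy stand along the way? Where on the path does the transition state lie? Does the hydrogen leave C6 and reach O1 in one stage, or is there a halt between? And how high is the barrier in the end?

Two conventions are needed for any of this. On the bonds, by bond order is meant the Wiberg bond order in the IAO basis, by charge the IAO charge. On the energies, what follows is electronic energy at B3LYP-D3(BJ)/def2-SVP in the gas phase wherever nothing else is named, with each barrier counted from the minimum at the reactant end of the path.

Now to a point in the opening part of the stretch. The things to look at are the distance from H6 to the carbonyl oxygen, the hold of C6 on H6, and the length of the bond to the methylene carbon. The calculation gives that at 25% of the stretch of the path in which the bonds change the electronic energy at B3LYP-D3(BJ)/def2-SVP in the gas phase is 43.3 kcal/mol above the minimum at the reactant end of the path, with O1-H6 at 1.82 Å (bond order 0.04), C6-H6 at 1.10 Å (0.88), C5-C6 at 2.01 Å (0.74).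

Next, the question of stages. According to the calculation, the path runs in one stage. That leaves the place of the summit to be found, and here the calculation gives that the transition state comes at 57% of the stretch of the path in which the bonds change. How is that place to be judged against the bonds themselves? By the calculation, judged by how far the bond changes have come, the transition state is late.

At the summit the hydrogen is the atom to watch, with its two partners O1 and C6 on either side, and beside it the gap between the two fragments. The calculation finds that at 57% of the stretch of the path in which the bonds change the electronic energy at B3LYP-D3(BJ)/def2-SVP in the gas phase is 72.0 kcal/mol above the minimum at the reactant end of the path, with O1-H6 at 1.12 Å (bond order 0.52), C6-H6 at 1.51 Å (0.37), C5-C6 at 2.23 Å (0.36). Which of the two bonds to hydrogen has come further there? The calculation says that O1-H6 and C6-H6 are about equally far along at the transition state.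

The last question is the height of the climb, and a sceptic asks for it from two methods. Along the path itself the calculation gives a barrier of 72.0 kcal/mol in electronic energy above the minimum at the reactant end of the path at B3LYP-D3(BJ)/def2-SVP in the gas phase. On the same geometries the second method gives a barrier of 75.1 kcal/mol in electronic energy above the minimum at the reactant end of the path at ωB97M-V/def2-TZVP//B3LYP-D3(BJ)/def2-SVP in the gas phase.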